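Notes for myself, starting with the drawing. The reactant `C1=C[C@H](C2CCCC2)C1` is a four-membered carbon ring with one double bond, and a cyclopentyl ring hangs on it. With labels on the reacting atoms: `C1CCC([C@H:5]2[CH:3]=[CH:2][CH2:9]2)C1`. C5 is the ring carbon that carries the cyclopentyl group and one hydrogen. Its two neighbours in the small ring are C3, a carbon of the double bond, and C9, a methylene end. C2 is the other alkene carbon, and it closes the ring by its bond to C9. Counting carbons: four in the small ring, five in the cyclopentyl ring, nine in all, and the same nine on the product side.

Now the bonds. C5-C9 breaks. C5-C3 rises to a double bond, C2-C9 rises to a double bond, and C3-C2 drops to a single bond. The small ring opens into a chain of four carbons with the cyclopentyl group on its C5 end, and the cyclopentyl ring itself stays untouched. Both paths start from this one reactant and change exactly these bonds. They part over the new double bond between C5 and C3, which comes out Z on one path and E on the other. The Z-alkene path runs `C1CCC([C@H:5]2[CH:3]=[CH:2][CH2:9]2)C1>>C1CCC(/[CH:5]=[CH:3]\[CH:2]=[CH2:9])C1`, and the E-alkene path runs `C1CCC([C@H:5]2[CH:3]=[CH:2][CH2:9]2)C1>>C1CCC(/[CH:5]=[CH:3]/[CH:2]=[CH2:9])C1`. The two drawn products have the same atoms joined in the same order.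

What would one expect from the structures alone? The forecaster pictured the cyclopentyl group on C5 turning inward on the way to the Z-alkene and outward on the way to the E-alkene. It reasoned that a plain alkyl group would offer no electronic reason to turn inward. The forecaster thought that the inward turn would bring the ring toward the hydrogens on C9, and that this contact would cost energy. The outward turn should carry the ring into open space. The forecaster expected that the E-alkene path would have the lower barrier. It also guessed a size for the gap between the two.

Barriers are counted from the reactant at its lowest located minimum; unless something else is named they are given in electronic energy, in the gas phase, at ωB97M-V/def2-TZVP//B3LYP-D3(BJ)/def2-SVP. On the order of the two paths, the blind forecast that the E-alkene path would have the lower barrier holds: the barrier in electronic energy above the reactant at its lowest located minimum at ωB97M-V/def2-TZVP//B3LYP-D3(BJ)/def2-SVP in the gas phase on the E-alkene path, 36.2 kcal/mol, is lower than that on the Z-alkene path, 40.0 kcal/mol. The blind forecast of 5.0 kcal/mol for the gap by which the E-alkene path would lie below the other, both barriers taken in electronic energy above the reactant at its lowest located minimum at ωB97M-V/def2-TZVP//B3LYP-D3(BJ)/def2-SVP in the gas phase, came out 1.2 kcal/mol too large, which counts as a hit.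

In the calculation, the E-alkene path is favoured over the Z-alkene path, of the paths computed. Between the two saddle points, the barrier in electronic energy above the reactant at its lowest located minimum at ωB97M-V/def2-TZVP//B3LYP-D3(BJ)/def2-SVP in the gas phase of the Z-alkene path lies 3.8 kcal/mol above that of the E-alkene path.

Next, the saddle points themselves. The bond to look at is the one that breaks, C5-C9. A convention for these notes: bond orders are Wiberg bond orders in the IAO basis, at B3LYP-D3(BJ)/def2-SVP. Setting the two structures side by side, C5-C9 at the E-alkene transition state, 2.16 Å, and that bond at the Z-alkene transition state, 2.19 Å, are about the same. As for the position along the path, the transition state is central in both paths.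

Now the two open-chain products, each set against the reactant, where the reaction energy in electronic energy between the separate, relaxed molecules of the two sides at ωB97M-V/def2-TZVP//B3LYP-D3(BJ)/def2-SVP in the gas phase on the Z-alkene path, -9.0 kcal/mol, is higher than that on the E-alkene path, -10.4 kcal/mol.

One more item: the barriers from the method that gave the geometries. The barrier in electronic energy above the reactant at its lowest located minimum at B3LYP-D3(BJ)/def2-SVP in the gas phase on the Z-alkene path, 37.4 kcal/mol, is higher than that on the E-alkene path, 33.8 kcal/mol.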